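The starting structure `COc1ccc([C:8]2=[CH:3][C:2](=O)[C@@H:9]2F)cc1` is a cyclobutenone, a four-membered ring with a ketone carbonyl in it. C2 is the carbonyl carbon and carries the oxygen. Its two ring neighbours are C3, which bears one hydrogen, and C9, which bears fluorine and hydrogen. C8 links C3 to C9 and carries the methoxyphenyl group, and the ring double bond joins C3 and C8. Fluorine and the aryl group thus stand on neighbouring ring atoms, C9 and C8.

Opening the ring means that C2-C9 breaks. In the same step C2-C3 rises to a double bond, C8-C9 rises to a double bond and C3-C8 drops to a single bond. Along the chain C2, C3, C8, C9 the drawn pattern of single, double, single thus becomes double, single, double: a ketene joined to an alkene. C9 is a stereocentre in the reactant and an alkene carbon in the product. The methoxyphenyl group, the fluorine and the carbonyl oxygen all stay on their carbons.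

Both paths start from this one structure and change these same bonds, and the fork lies in the new alkene. The Z-alkene path leads to `COc1ccc(/[C:8]([CH:3]=[C:2]=O)=[CH:9]\F)cc1` and the E-alkene path to `COc1ccc(/[C:8]([CH:3]=[C:2]=O)=[CH:9]/F)cc1`. These two products differ only in the side of C8-C9 on which the fluorine stands. By bond order is meant the Wiberg bond order in the IAO basis, by charge the IAO charge, at B3LYP-D3(BJ)/def2-SVP.

How high is the barrier on each path, and how large is the gap between them? Does the side taken by the fluorine leave a mark on the energy of the products as well? And do the two transition states differ in the stretched bond or in the charges on its two carbons?

Each path runs through a transition state of its own. As to where that saddle point stands between reactant and product, the transition state is central in both paths. For the energies, the level is ωB97M-V/def2-TZVP//B3LYP-D3(BJ)/def2-SVP in the gas phase and the energies are given in electronic energy, unless something else is named; a barrier is counted from the reactant at its lowest located minimum. Set side by side, from the Z-alkene path to the E-alkene path the barrier in electronic energy above the reactant at its lowest located minimum at ωB97M-V/def2-TZVP//B3LYP-D3(BJ)/def2-SVP in the gas phase goes up by 11.0 kcal/mol, from 26.3 kcal/mol to 37.3 kcal/mol. The Z-alkene path is favoured over the E-alkene path, of the paths computed.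

The end points of the two paths come next. For the two ketene products, the reaction energy in electronic energy between the separate, relaxed molecules of the two sides at ωB97M-V/def2-TZVP//B3LYP-D3(BJ)/def2-SVP in the gas phase on the Z-alkene path, 3.9 kcal/mol, is higher than that on the E-alkene path, 1.6 kcal/mol.

That leaves the saddle points themselves, and with them the breaking bond, whose two ends are the carbonyl carbon C2 and the fluorine-bearing carbon C9. In the optimised structures, the two paths are about the same in the C2-C9 distance, the charge on C2 and the charge on C9, all at the transition state.

Beside that, the barrier in electronic energy above the reactant at its lowest located minimum at B3LYP-D3(BJ)/def2-SVP in the gas phase on the Z-alkene path, 22.6 kcal/mol, is lower than that on the E-alkene path, 34.2 kcal/mol.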